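In `CCOC[C:3]#[CH:4].C[BH:9]C>>CCOC/[CH:3]=[CH:4]/[B:9](C)C`, two bonds form, C4-B9 and C3-H9, and one breaks, B9-H9: H9 passes from boron to C3, B9 attaches to C4, and C4-C3 drops from a triple to a double bond. The first reactant is a terminal alkyne with an ether in its chain. Its end carbon C4 carries one hydrogen, and C3 carries a methylene group, whose oxygen bears an ethyl group. The second reactant is dimethylborane, in which B9 has three bonds: two to methyl groups and one to H9. In the product, C3 bears the former H9 and the methylene group, C4 bears its original hydrogen and the dimethylboryl group, and the double bond between them is drawn in the (E) form, with B9 and the methylene group on opposite sides. This reaction's class has a card (a summary in numbers, counted over reactions of one class), which rests on 32 reactions of our own computing; each is, as drawn, a hydroboration of an alkyne by a free monomeric borane, boron and hydrogen adding to one side over four centres; these reactions all pair a terminal alkyne with dimethylborane, or methoxyethyne with catecholborane; the card takes, of each reaction, the path that forms the new stereogenic double bond in the (E) form. The level is ωB97M-V/def2-TZVP//B3LYP-D3(BJ)/def2-SVP in the gas phase, the energies are electronic, and a barrier counts from the separated molecules. The card's barriers: median 1.6 kcal/mol; eight in ten from 0.0 kcal/mol to 3.4 kcal/mol. With each member left out in turn, the median of the others misses its barrier by 1.6 kcal/mol on the mean and comes within two kcal/mol for 84% of them. The other members' median gives this reaction 1.6 kcal/mol. For this reaction the calculation gives a barrier of 2.0 kcal/mol. This reaction's barrier falls inside the span of eight of ten of the card's barriers. The estimate is 0.4 kcal/mol too low; this miss is smaller than the card's mean error, 1.6 kcal/mol. At the saddle point, C4-B9 measures 1.74 Å to 1.82 Å in eight of ten of the card's reactions, 1.77 Å by the card's estimate and 1.82 Å in the calculation; C3-H9 measures 1.85 Å to 1.97 Å in eight of ten of the card's reactions, 1.87 Å by the card's estimate and 1.94 Å in the calculation; B9-H9 measures 1.23 Å to 1.25 Å in eight of ten of the card's reactions, 1.25 Å by the card's estimate and 1.24 Å in the calculation.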